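In the reactant `C=[CH:1][CH:6](O)[CH:7](C)[NH:2]N`, C6 carries a hydroxyl group and one hydrogen, and it stands between C7 and the vinyl carbon C1, whose double bond runs to a methylene end. C7 carries a methyl group and one hydrogen, and it is joined to N2, which bears one hydrogen and a terminal amino group. The step is drawn as `C=[CH:1][CH:6](O)[CH:7](C)[NH:2]N>>C/[CH:7]=[CH:6]\O.C=[CH:1][NH:2]N`. The steps of one class all share one pattern of changing bonds between the same elements; in this step a carbon-nitrogen bond forms, a carbon-carbon bond breaks, a carbon-nitrogen bond breaks and a carbon-carbon single bond becomes a double bond; the members are steps that start from one molecule, taken from two public data sets and computed anew. In the steps of one class the same bonds change and the same ones share an atom; the members have at most 10 non-hydrogen atoms. One open-chain molecule gives two open-chain molecules. C6-C1 breaks, which takes the vinyl unit off C6, and C7-N2 breaks, which takes the nitrogen pair off C7. N2-C1 is the new bond, and it makes the product `C=[CH:1][NH:2]N`, in which N2 now bears the vinyl group, one hydrogen and the terminal amino group. The other product, `C/[CH:7]=[CH:6]\O`, is an enol: C6-C7 rises to a double bond, C6 now bears the hydroxyl group and one hydrogen, C7 now bears the methyl group and one hydrogen, and as drawn the hydroxyl and methyl groups stand on the same side of that double bond. At the saddle point the reacting atoms C1, C6, C7 and N2 form a ring of four atoms. The two barriers are taken from the minimum at the reactant end of the path; one level serves throughout, B3LYP-D3(BJ)/def2-SVP, for geometries and harmonic frequencies too; free energies are for an ideal gas at 1 atm, 298.15 K; in this class one molecule passes through the saddle point. A Gibbs free energy of activation adds to the electronic barrier the changes in zero-point energy, thermal enthalpy and, times minus the temperature, entropy. This step's barrier: 77.3 kcal/mol in electronic energy, 75.6 kcal/mol in free energy; the correction is -1.7 kcal/mol. 387 of this class's steps give a median correction of -1.9 kcal/mol; their middle four fifths span -3.4 kcal/mol to -0.8 kcal/mol; the step told here lies inside that range. The rule to carry over: electronic barrier less 1.9 kcal/mol gives the barrier in free energy, within 1.5 kcal/mol for at least four in five counted steps. Checked on this step itself: 75.4 kcal/mol from the rule, 75.6 kcal/mol from the calculation, a distance of 0.2 kcal/mol, inside the margin.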